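What changes in `[BH3-:5][NH3+:8].c1ccc(/[CH:6]=[N:9]/c2ccco2)cc1>>[BH2:5][NH2:8].c1ccc([CH2:6][NH:9]c2ccco2)cc1`, and how high is its barrier?

Two bonds have to be made, H8-N9 and H5-C6, and two have to be broken, H8-N8 and B5-H5. The step drawn here, read from left to right, is a transfer of two hydrogens from an amine borane to an imine.

Start with the amine borane, `[BH3-:5][NH3+:8]`. B5 and N8 are joined by a single bond. B5 carries three hydrogens, and H5 is the one it gives up. N8 also carries three hydrogens, and H8 is the one it gives up. As drawn, B5 has a formal negative charge and N8 a formal positive charge.

The second molecule is the imine, `[CH:6](=[N:9]\c1ccco1)/c1ccccc1`, which is neutral as drawn. Its reacting atoms are C6 and N9, joined by a double bond. C6 carries one hydrogen and a benzene ring. N9 carries a furan ring and has no hydrogen. The two rings are a six-membered ring of carbons and a five-membered ring of four carbons and one oxygen. The ring carbon joined to N9 has the ring oxygen as a neighbour.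

Now follow each hydrogen. H5 passes from B5 to C6: B5-H5 breaks and H5-C6 forms. H8 passes from N8 to N9: H8-N8 breaks and H8-N9 forms. C6-N9 drops to a single bond.

One product is `c1ccc([CH2:6][NH:9]c2ccco2)cc1`, where C6 now carries two hydrogens and N9 carries the former H8. The other is `[BH2:5][NH2:8]`, where B5 and N8 each carry two hydrogens and are drawn with no formal charges.

On geometries from B3LYP-D3(BJ)/def2-SVP throughout: electronic energies in the gas phase, with barriers from the separated molecules. +0.9 kcal/mol: by so much this step's barrier moves from M06-2X/def2-TZVP, 11.5 kcal/mol, to ωB97M-V/def2-TZVP, 12.4 kcal/mol. Its class, 44 steps computed alike, has a median of +1.5 kcal/mol for that change, with eight of ten from +0.8 kcal/mol to +2.1 kcal/mol: this step lies inside that span. For a next step of this class computed alike: add the class's median to the barrier at M06-2X/def2-TZVP and allow for 0.7 kcal/mol: so near the sum came to the barrier at ωB97M-V/def2-TZVP in eight of ten or more of these steps. Tried on this step: 13.0 kcal/mol expected, 12.4 kcal/mol found at ωB97M-V/def2-TZVP: off by 0.6 kcal/mol, inside the allowance.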